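The forecaster thought of an acceptor and a donor on seeing `COC(=O)[N:4]=[N+:5]=[N-:7].C[C:8](C1CCC1)=[CH2:2]>>COC(=O)[N:4]1[N:5]=[N:7][C@:8](C)(C2CCC2)[CH2:2]1`. As drawn, from left to right, this step is a 1,3-dipolar cycloaddition of an azide to an alkene. Partner A is `COC(=O)[N:4]=[N+:5]=[N-:7]`, which bears N4, N5 and N7, and partner B is `[CH2:2]=[C:8](C)C1CCC1`, which bears C2 and C8. In partner A a chain of three nitrogen atoms runs from N4, which carries the ester group, through N5, with its positive formal charge, to the terminal N7, with its negative one. In partner B the double bond joins the methylene end C2 to C8, which bears a methyl group and a cyclobutyl ring. The product shows which bonds change. N4-C2 forms, N7-C8 forms, and a five-membered ring closes through N4, N5, N7, C8 and C2. In that ring C2-C8 drops to a single bond, N4-N5 drops to a single bond, and N5 and N7 stay joined by a double bond.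

The forecaster reasoned that the ester group on N4 would withdraw electron density and make the azide a better acceptor. The methyl and cyclobutyl groups on C8 were thought to be donors, and that pairing should lower the barrier. The two groups on C8 should also hinder N7 on its approach, and the cyclobutyl ring would give no help. The forecaster inferred one figure for the barrier from these opposing effects, counted from the complex of the two partners. At the transition state the two forming bonds were expected to differ. N4-C2 should be the shorter of the two, since C2 would be easy to reach and would bear the larger orbital lobe of the alkene. N7-C8 should stay the longer, since the groups on C8 and the developing positive character on that carbon would hold it back. The forecaster judged that both distances would lie well inside van der Waals contact and still far from their final values. It concluded that the transition state would be central, neither clearly early nor late.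

The calculation traces the route from the complex to the ring. The path has a single stage, and its saddle point carries a single imaginary frequency of 313i cm-1. For the energies that now enter, energies are given in electronic energy at ωB97M-V/def2-TZVP//B3LYP-D3(BJ)/def2-SVP in the gas phase and a barrier is counted from the complex of the two partners, unless something else is named. One figure for the climb to the saddle point is a barrier of 14.1 kcal/mol at B3LYP-D3(BJ)/def2-SVP in the gas phase, in electronic energy, above the separated molecules. The main figure for that climb is a barrier of 26.8 kcal/mol at ωB97M-V/def2-TZVP//B3LYP-D3(BJ)/def2-SVP in the gas phase, in electronic energy, above the complex of the two partners. The blind forecast of 20.0 kcal/mol for the barrier in electronic energy above the complex of the two partners at ωB97M-V/def2-TZVP//B3LYP-D3(BJ)/def2-SVP in the gas phase proved 6.8 kcal/mol too low. Across the whole step the calculation places a reaction energy of -26.8 kcal/mol at ωB97M-V/def2-TZVP//B3LYP-D3(BJ)/def2-SVP in the gas phase, in electronic energy, between the minima at the two ends of the path. The cost of reshaping the molecules appears in the distortion energies: the electronic distortion energy of partner B at B3LYP-D3(BJ)/def2-SVP in the gas phase, 7.6 kcal/mol, is smaller than that of partner A, 23.3 kcal/mol. Between the two reshaped molecules stands an electronic interaction energy of -16.7 kcal/mol between the two distorted partners at the transition state at B3LYP-D3(BJ)/def2-SVP in the gas phase.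

Geometry comes next, and the optimised structure of the saddle point has N4-C2 at 2.18 Å at the transition state. The forecast of 2.10 Å for N4-C2 proved 0.08 Å too short, which counts as a hit. The same structure then has N7-C8 at 2.17 Å. The forecast of 2.35 Å for N7-C8 proved 0.18 Å too long. N4-C2 at the transition state, 2.18 Å, and N7-C8, 2.17 Å, are about the same. The finished ring has N4-C2 at 1.46 Å at the product end of the path and N7-C8 at 1.50 Å.

How far have the bonds come? By bond order is meant the Wiberg bond order in the IAO basis, by charge the IAO charge, at B3LYP-D3(BJ)/def2-SVP. The bond order of N4-C2 at the transition state, 0.30, and that of N7-C8, 0.33, are about the same. The bonds inside the two molecules stand at an N4-N5 bond order of 1.36 at the transition state, a C2-C8 bond order of 1.52 and an N5-N7 bond order of 2.14. In terms of progress, N4-C2 has covered 31% of the way to its product bond order, and N7-C8 has covered 34% of the way to its product bond order. On average the two forming bonds stand at 33% of their change in bond order, and the structure has a synchronicity of 0.95 at the transition state. Regarding the place of the saddle point on the path, the blind forecast that the transition state would be central does not hold: the transition state is early.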